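Problem as set: take the step `C[C@@H]1CN1[CH2:5][CH3:4]>>C[C@@H]1CN1[CH:5]=[CH2:4].[H][H]`, in which the ethyl group on the ring nitrogen gives up two hydrogen atoms. What is the barrier, and what is the reaction energy? The convention for the answer: barriers are counted from the reactant as the data set optimised it; unless something else is named they are given in electronic energy, in the gas phase, at B97-D3/def2-mSVP. The energies at B97-D3/def2-mSVP are those of the data set of Grambow, Pattanaik and Green; the set checked that the motion of the imaginary mode fits the bonds that change and reports no path followed down from the saddle point; bond orders, charges and any energy named at B3LYP-D3(BJ)/def2-SVP are ours, on the data set's geometries.

Solution. I read the bonds off the drawn structures. H4 sits on the methyl carbon C4 and H5 on the methylene carbon C5, which also carries the nitrogen of the three-membered ring. C4-H4 breaks, C5-H5 breaks, H4-H5 forms, and C4-C5 rises to a double bond. The reacting atoms are C4, C5, H4 and H5, so the transition state is a ring of four atoms. The ring methyl group and the three-membered ring itself are drawn the same on both sides.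

How high should the barrier be? The forecaster reasoned that a four-centre loss of dihydrogen from saturated carbons is among the most demanding elementary steps. It reasoned that the two bonds to hydrogen would be largely given up while the new pi bond returns hardly anything. The forecaster thought that the nitrogen lone pair could help at C5 when H5 departs with hydride character, and that this help should be limited by the pyramidal ring nitrogen. The forecaster assumed that the ring methyl group would hardly matter. What the calculation gives for this case is a 104.9 kcal/mol barrier in electronic energy at B97-D3/def2-mSVP in the gas phase (above the reactant as the data set optimised it). On the barrier height: the blind forecast of 98.0 kcal/mol for the barrier in electronic energy at B97-D3/def2-mSVP in the gas phase (above the reactant as the data set optimised it) came out 6.9 kcal/mol too low.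

The energy balance is the second thing asked. The calculation gives a reaction energy of 30.5 kcal/mol in electronic energy at B97-D3/def2-mSVP in the gas phase (between the two sides as the data set optimised them). For the back reaction, dihydrogen adding to the vinyl group, it gives a reverse barrier of 74.4 kcal/mol in electronic energy at B97-D3/def2-mSVP in the gas phase (above the products as the data set optimised them together, as one complex).

What does the four-membered ring look like at the saddle point? The forecaster expected C4-H4 to be strongly stretched there, past the middle of its breaking. It expected H4-H5 to be close already to a true hydrogen molecule. As reference, the calculation gives a C4-H4 distance of 1.10 Å in the reactant as the data set optimised it and a C5-H5 distance of 1.11 Å. The saddle point shows 1.25 Å for H4-H5 and 1.40 Å for C4-H4 and 1.95 Å for C5-H5 at the transition state. On the breaking bond at the methyl carbon: the forecast of 1.55 Å for C4-H4 came out 0.15 Å too long, which counts as a hit. On the forming bond: the forecast of 0.98 Å for H4-H5 came out 0.27 Å too short. For scale, the calculation gives an H4-H5 distance of 0.75 Å in the products as the data set optimised them together. The mode that goes with this geometry has a single imaginary frequency of 2499i cm-1.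

How far has each bond come? A note on definitions for later: the bond orders are of Wiberg's kind, in the IAO basis and the charges are IAO charges, at B3LYP-D3(BJ)/def2-SVP on the data set's geometries. On the two breaking bonds: C4-H4 has made 62% of its change in bond order at the transition state, and C5-H5 has made 83% of its change in bond order. On the forming bond: H4-H5 has made 24% of its change in bond order. Against that bond, C4-H4 is further along than H4-H5 at the transition state, and at the transition state, C5-H5 is further along than H4-H5. On average, the three forming and breaking bonds have made 56% of their change in bond order on average at the transition state, and this is a central transition state. The carbon-carbon bond appears as C4-C5 with a bond order of 1.14 at the transition state.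

Where does the charge sit on the two hydrogens? In the reactant the calculation gives a charge of 0.09 e on H5 in the reactant as the data set optimised it and a charge of 0.13 e on H4. At the saddle point it gives a charge of -0.43 e on H5 at the transition state and a charge of 0.23 e on H4. The two carbons there carry a charge of 0.14 e on C5 and a charge of -0.52 e on C4.

In short: a barrier of 104.9 kcal/mol in electronic energy at B97-D3/def2-mSVP in the gas phase (above the reactant as the data set optimised it); a reaction energy of 30.5 kcal/mol in electronic energy at B97-D3/def2-mSVP in the gas phase (between the two sides as the data set optimised them).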